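Both sides of the step keep the pyridine ring, its sulfur link to a benzene ring and the methylpyrazole on that benzene ring. The step reads `[Au+:6]<-1(<-[P:3](c2ccccc2)(c2ccccc2)c2ccccc2)<-[CH:4]#[C:2]1CN[C:1](=[O:5])c1nc(Sc2cccc(c2)-c2cn(C)nc2)ccc1>>[Au:6](<-[P:3](c1ccccc1)(c1ccccc1)c1ccccc1)/[CH:4]=[C:2]1\C[NH+]=[C:1](c2nc(ccc2)Sc2cccc(-c3cnn(c3)C)c2)[O:5]1`. At the start, Au6 holds C4-C2 side-on, and the amide nitrogen joins C1 through a methylene group to C2.

What happens here is the attack of an amide oxygen on an alkyne bound to gold. The ligands of Au6 at the start include triphenylphosphine. Behind the coordinates and energies stands a neural network potential named OrbMol v2. By the drawing, C2-O5 forms while Au6-C2 breaks. The complex holds one positive charge in all, and the counterion was left out.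

The forecaster had the drawing, the kind of step, the method and a note on the starting form, and no number. The forecaster took the cationic gold fragment for a strong electrophile, one that held the alkyne slightly nearer C4 than C2 and that its firm phosphine donor tempered without altering the pathway. It judged O5 a good neutral nucleophile, and it saw the tether forming a five-membered ring, exo, at C2, the internal carbon that already carried more positive charge. The amide still had to find a suitable rotamer and bend towards the alkyne, which led the forecaster to a modest barrier. It pictured Au6 slipping towards C4 as the alkyne bent, with Au6-C2 stretching on the way. It judged the saddle point early to middle and reasoned that C2-O5 stayed long there. For the product it counted a carbon-oxygen sigma bond and a strong gold-carbon sigma bond gained for a carbon-carbon pi bond lost, with the charge spread across the oxazolinium unit. It added that the pyridine nitrogen could accept a hydrogen bond from the nitrogen-hydrogen group, which it mistook for new though the starting amide already has that group, and on that reckoning it called the step clearly exothermic.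

How far has the new bond formed at the saddle point? At the saddle point C2-O5 is 2.06 Å, after the step 1.48 Å. For C2-O5 in the transition state the forecast came to 2.05 Å, 0.01 Å too short. How does the hold on C2 let go? Before the step Au6-C2 is 2.31 Å, at the saddle point 2.70 Å, after the step 2.91 Å. On Au6-C2 at the saddle point the forecaster named 2.60 Å, which is 0.10 Å too short. Au6-C4 stands at 2.12 Å in the transition state, against 2.24 Å before the step and 2.06 Å after the step. C4-C2 is 1.25 Å at the saddle, against 1.22 Å before the step and 1.31 Å after the step. O5-C1 stands at 1.24 Å at the transition state, against 1.22 Å before the step and 1.29 Å after the step. The angle Au6-C4-C2 moves from 78° through 104° at the saddle to 117°. The angle P3-Au6-C4 is 178° in the transition structure and 172° after the step. At the end, C2 and C1 both hold O5 in a five-membered ring, C4 carries Au6, and the amide nitrogen bears a hydrogen and the positive charge.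

OrbMol v2 was fitted to ωB97M-V/def2-TZVPD, and a small network trained at that level on similar steps corrected its electronic energies. The electronic energies hold no zero-point energy. Barriers count from the first minimum, in gas-phase electronic energy, unless said otherwise. The step begins with a climb of 6.6 kcal/mol in electronic energy to the saddle point. A single starting conformer underlies the barrier. For the barrier in electronic energy the guess came to 11.0 kcal/mol, 4.4 kcal/mol too high. The step also costs 6.9 kcal/mol as the free energy of activation at 298 K and one atmosphere (low modes after Grimme). The thermal terms come from the uncorrected potential. The step ends 4.6 kcal/mol below its start in electronic energy. The free energy of the step at 298 K comes to -3.2 kcal/mol. The guess for end minus start in electronic energy, -18.0 kcal/mol, proved 13.4 kcal/mol too low.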